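As drawn, `NC(=O)/[CH:1]=[CH:4]/[CH2:7][O:8][C:2]#[N:9]` carries a primary amide group on C1, one end of the C4-C1 double bond, while the methylene carbon C7 at the other end of the allyl unit bears the cyanate oxygen O8. The cyanate carbon C2 links O8 to the terminal nitrogen N9. In the product `NC(=O)[C@@H:1]([N:9]=[C:2]=[O:8])[CH:4]=[CH2:7]` the nitrogen sits on C1 and C7 is a terminal alkene carbon. N9-C1 forms and O8-C7 breaks. C7-C4 and O8-C2 rise to double bonds, C4-C1 drops to a single bond, and C2-N9 drops from a triple to a double bond. The reacting atoms form a ring of six atoms at the transition state, with the amide carbonyl group s-cis to the reacting C4-C1 double bond.

The forecaster reasoned that a cyclic shift without separated charges and without an intermediate should be among the easier pericyclic processes. It reasoned further that the amide group on C1 would pull electron density away from the carbon that the nitrogen approaches, so that the barrier should lie somewhat above that of an unsubstituted allyl cyanate. For the reaction energy the forecaster expected a strong drive from the preference for the isocyanate connectivity over the cyanate one. It expected the loss of conjugation between amide and alkene to take something away from that drive.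

On conventions, barriers are counted from the reactant at its lowest located minimum; unless something else is named they are given in electronic energy, in the gas phase, at ωB97M-V/def2-TZVP//B3LYP-D3(BJ)/def2-SVP. For the saddle point the calculation finds a 17.6 kcal/mol barrier in electronic energy above the reactant at its lowest located minimum at ωB97M-V/def2-TZVP//B3LYP-D3(BJ)/def2-SVP in the gas phase. On the height of the climb, the blind forecast of 24.0 kcal/mol for the barrier in electronic energy above the reactant at its lowest located minimum at ωB97M-V/def2-TZVP//B3LYP-D3(BJ)/def2-SVP in the gas phase came out 6.4 kcal/mol too high. The blind forecast of -21.0 kcal/mol for the reaction energy in electronic energy between the separate, relaxed molecules of the two sides at ωB97M-V/def2-TZVP//B3LYP-D3(BJ)/def2-SVP in the gas phase came out 5.4 kcal/mol too high.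

The kind of energy comes next. With vibrations included, going from electronic energy to electronic energy with zero-point energy at B3LYP-D3(BJ)/def2-SVP in the gas phase moves the barrier, counted from the reactant at its lowest located minimum, by 0.8 kcal/mol, which counts as about the same. Going from electronic energy to enthalpy at B3LYP-D3(BJ)/def2-SVP in the gas phase lowers the barrier, counted from the reactant at its lowest located minimum, by 1.4 kcal/mol. The free energy of activation is the difference in free energy between the saddle point and the chosen starting point, thermal and entropic terms included. In the harmonic treatment the result is an 18.1 kcal/mol barrier in free energy (harmonic, 1 atm) above the reactant at its lowest located minimum at ωB97M-V/def2-TZVP//B3LYP-D3(BJ)/def2-SVP in the gas phase. With the low modes treated after Grimme and the standard state changed, the same saddle point has a 17.8 kcal/mol barrier in free energy (low modes after Grimme, 1 M) above the reactant at its lowest located minimum at ωB97M-V/def2-TZVP//B3LYP-D3(BJ)/def2-SVP in the gas phase.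

The starting point of the count remains. The path itself ends in a minimum on the reactant side. For the same saddle point the computed value is a 17.3 kcal/mol barrier in electronic energy above the minimum at the reactant end of the path at ωB97M-V/def2-TZVP//B3LYP-D3(BJ)/def2-SVP in the gas phase.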